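On the drawn structures of `CO/[C:7]([C:4](=[OH+])[CH:3]=[CH2:1])=[CH:8]\F>>CO[C:7]1=[C:4](O)[CH+:3][CH2:1][C@H:8]1F`, C8 bears a fluorine and a hydrogen, C7 next to it bears a methoxy group, and C1 at the far end of the other arm bears two hydrogens. The step drawn here, read from left to right, is a Nazarov cyclisation.

What is the reactant? `[CH2:1]=[CH:3][C:4](=[OH+])/[C:7](=[CH:8]/F)OC` is a protonated ketone. Its central carbon C4 carries an oxygen with one hydrogen and the formal positive charge, and it also carries two alkenyl arms. One arm runs from C4 through C3, which bears one hydrogen, to the methylene end C1, and the C1-C3 bond is drawn double. The other arm runs from C4 through C7 to C8, and the C7-C8 bond is drawn double. Across that double bond the fluorine stands cis to the methoxy group.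

Which atoms become joined? The arm ends C1 and C8 share no bond in the reactant. In this step the C1-C8 bond forms. No bond breaks.

What becomes of the two carbon-carbon double bonds of the arms? C1-C3 drops to a single bond, and C7-C8 drops to a single bond.

What is new in the product? `CO[C:7]1=[C:4](O)[CH+:3][CH2:1][C@H:8]1F` has a five-membered ring of carbon atoms. A ring double bond now joins the carbon bearing the methoxy group to the carbon bearing a neutral hydroxyl group. The formal positive charge stands on C3, and C8 is a stereocentre, drawn in one configuration.

Counted from the reactant at its lowest located minimum: electronic energies, gas phase, geometries from B3LYP-D3(BJ)/def2-SVP throughout. From B3LYP/def2-SVP to B3LYP-D3(BJ)/def2-SVP this step's barrier goes from 19.1 kcal/mol to 18.0 kcal/mol: by -1.1 kcal/mol. Over 73 steps of the class, computed alike, that change has a median of -1.5 kcal/mol; its middle eight tenths run from -2.3 kcal/mol to -0.6 kcal/mol: this step lies inside that span. The barrier at B3LYP/def2-SVP with the class's median added came within 0.9 kcal/mol of the barrier at B3LYP-D3(BJ)/def2-SVP in eight of ten or more of these steps: allow for as much on a next step of the class. For this step too the sum came within the allowance: 17.6 kcal/mol, 0.4 kcal/mol from its barrier at B3LYP-D3(BJ)/def2-SVP; with nothing added the two barriers lie 1.1 kcal/mol apart; this step is one of the 73 steps counted.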